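`O=[C:8](CO)[NH:5][CH3:9]`

A: Three atoms make up the ring in which the bonds change at the saddle point: N5, C9 and H9. The step is `O=[C:8](CO)[NH:5][CH3:9]>>O=[C:8](CO)[NH2+:5][CH2-:9]`. In the reactant `[CH3:9][NH:5][C:8](=O)CO` the hydrogen H9 sits on the methyl carbon C9, and C9 is bonded to the amide nitrogen N5.

B: And H9 goes from the carbon to the neighbouring nitrogen?

A: Yes. C9-H9 breaks and N5-H9 forms. The product `[CH2-:9][NH2+:5][C:8](=O)CO` is drawn with a positive formal charge on N5 and a negative one on C9. The carbonyl carbon C8 stays attached to N5, and the hydroxymethyl group on C8 is a bystander as drawn.

B: Where do the geometries come from?

A: The saddle point and the minima on both sides of it were optimised at B3LYP-D3(BJ)/def2-SVP in the gas phase. The other two levels are single points on those geometries.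

B: Then my questions are these. How high is the climb to that three-membered ring? How much does the number move when the level changes? Let us fix the convention before any energy.

A: Agreed: what follows is electronic energy at B3LYP-D3(BJ)/def2-SVP in the gas phase wherever nothing else is named, with each barrier counted from the minimum at the reactant end of the path.

B: Shifts before totals, please, one level after the other.

A: For the change to the M06-2X level, going from B3LYP-D3(BJ)/def2-SVP to M06-2X/def2-TZVP//B3LYP-D3(BJ)/def2-SVP, in electronic energy in the gas phase, moves the barrier, counted from the minimum at the reactant end of the path, by 0.0 kcal/mol, which counts as about the same.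

B: And the next one?

A: There, going from B3LYP-D3(BJ)/def2-SVP to ωB97M-V/def2-TZVP//B3LYP-D3(BJ)/def2-SVP, in electronic energy in the gas phase, lowers the barrier, counted from the minimum at the reactant end of the path, by 2.5 kcal/mol.

B: Now the barriers themselves, in the same order of levels, beginning with the geometry's own.

A: For the hydrogen shift from C9 to N5 the calculation gives a barrier of 99.8 kcal/mol in electronic energy above the minimum at the reactant end of the path at B3LYP-D3(BJ)/def2-SVP in the gas phase.

B: Then the single points.

A: The calculation then gives a barrier of 99.8 kcal/mol in electronic energy above the minimum at the reactant end of the path at M06-2X/def2-TZVP//B3LYP-D3(BJ)/def2-SVP in the gas phase.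

B: And the third level?

A: For that one it gives a barrier of 97.3 kcal/mol in electronic energy above the minimum at the reactant end of the path at ωB97M-V/def2-TZVP//B3LYP-D3(BJ)/def2-SVP in the gas phase.

B: One thing remains. Where does the charge-separated product lie against the reactant? Same order again.

A: On the optimised structures themselves the calculation gives a 79.4 kcal/mol reaction energy in electronic energy between the minima at the two ends of the path at B3LYP-D3(BJ)/def2-SVP in the gas phase.

B: Go on.

A: Next comes a 78.6 kcal/mol reaction energy in electronic energy between the minima at the two ends of the path at M06-2X/def2-TZVP//B3LYP-D3(BJ)/def2-SVP in the gas phase.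

B: And to close the list?

A: The calculation gives a 78.0 kcal/mol reaction energy in electronic energy between the minima at the two ends of the path at ωB97M-V/def2-TZVP//B3LYP-D3(BJ)/def2-SVP in the gas phase.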